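Which atoms join when nitrous oxide meets this alkyne, and what margin do I keep on a further step of the same kind? Look at what sits on the reacting atoms. In `CC(C)OC[C:4]#[CH:1]`, the triple bond runs between C1, which carries a hydrogen, and C4, which carries a methylene group; that methylene is tied through an ether oxygen to an isopropyl group. The other molecule, `[N-:9]=[N+:5]=[O:6]`, is a chain of three atoms, with N5 in the middle, N9 at one end and O6 at the other. On the product side stands `CC(C)OC[c:4]1[n:9][n:5][o:6][cH:1]1`, one molecule with a five-membered ring. The step drawn here, read from left to right, is a 1,3-dipolar cycloaddition of nitrous oxide to an alkyne. Two bonds are new on the product side. O6-C1 joins the oxygen end of the chain to the carbon that bears the hydrogen, and N9-C4 joins the nitrogen end to the carbon that bears the ether side chain. No bond between labelled atoms is gone: O6-N5, N5-N9 and C1-C4 stand as ring bonds in the product. N9 is drawn with a formal negative charge and N5 with a formal positive charge in nitrous oxide, and the ring of the product is drawn neutral at every atom. Reaction energies are differences between the separate, relaxed molecules of the two sides; one set of geometries, optimised at B3LYP-D3(BJ)/def2-SVP, serves both levels; the comparison is of electronic energies in the gas phase. For this step the calculation gives a reaction energy of -45.8 kcal/mol at B3LYP-D3(BJ)/def2-SVP and of -40.2 kcal/mol at B3LYP-D3(BJ)/def2-TZVP; the shift is +5.6 kcal/mol. Within the class, over 119 counted steps, the shift has a median of +5.8 kcal/mol, eight of ten from +5.3 kcal/mol to +6.3 kcal/mol; this step is among those counted and lies inside that span. Given a further step of the class, the class's rule gives that step's reaction energy at B3LYP-D3(BJ)/def2-TZVP as the one at B3LYP-D3(BJ)/def2-SVP plus 5.8 kcal/mol; 0.5 kcal/mol is the margin (how far that span reaches from its median); that margin is on the change of level alone. For this step the rule yields -45.8 kcal/mol plus 5.8 kcal/mol, that is -40.0 kcal/mol, against -40.2 kcal/mol at B3LYP-D3(BJ)/def2-TZVP, 0.2 kcal/mol away, inside the margin; taken over unchanged, the value at B3LYP-D3(BJ)/def2-SVP would lie 5.6 kcal/mol from the one at B3LYP-D3(BJ)/def2-TZVP.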